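`c1ccc(O/[CH:9]=[CH:6]/[O:1][CH2:2][C:7]#[CH:4])cc1>>c1ccc(O[C@@H:9]([CH:4]=[C:7]=[CH2:2])[CH:6]=[O:1])cc1`

`c1ccc(/[CH:9]=[CH:6]/[O:1][CH2:2][C:7]#[CH:4])cc1>>c1ccc([C@H:9]([CH:4]=[C:7]=[CH2:2])[CH:6]=[O:1])cc1`

The pair shown is made of two reactions of a single class: from left to right as drawn, a propargyl Claisen-type [3,3]-sigmatropic rearrangement to an allene each time.

The single change between the two: the phenoxy member has a phenoxy group where the phenyl member has a phenyl group, on C9 in each case. Left-hand side, both members: C9 and C6 share a double bond, O1 on C6 links that alkene to the methylene carbon C2, and C2 carries the C7-C4 triple bond, with C4 as the alkyne end. Right-hand side, both members: an aldehyde, with C6 as its carbonyl carbon and O1 as its oxygen, and an allene running C4, C7, C2, with C2 as the methylene end. New on the right is the C9-C4 bond; the O1-C2 bond is gone. C6-O1 rises to a double bond, C9-C6 drops to a single bond, C2-C7 rises to a double bond, and C7-C4, triple on the left, is drawn double on the right. Where the group sits: directly on C9, an atom whose bonds change, on both sides. In the phenoxy member its oxygen is the atom bonded to C9, with the benzene ring one atom further off; in the phenyl member a ring carbon is bonded to C9.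

Reaction energies are ranked with their signs, the more negative being the lower, and not ranked at 1.0 kcal/mol or less apart; structures are not part of the comparison: reactants and products are those optimised at B3LYP-D3(BJ)/def2-SVP for both levels; the four reaction energies are electronic energies, computed for the gas phase; for both members the reaction energy is taken between the reactant and the product, each at its lowest located minimum, right-hand side less left-hand side.

The phenoxy member's reaction energy at B3LYP/def2-SVP amounts to -22.5 kcal/mol, the phenyl member's to -18.3 kcal/mol; the two differ by 4.2 kcal/mol, with the phenoxy member the lower.

For the reaction energy at B3LYP-D3(BJ)/def2-SVP the calculation returns -25.3 kcal/mol for the phenoxy member and -20.4 kcal/mol for the phenyl member: a difference of 4.9 kcal/mol, and the phenoxy member lies lower.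

Run the phenyl member's reaction forwards and the phenoxy member's backwards, on paper: the energy of that exchange is the phenyl member's reaction energy less the phenoxy member's.

As the level changes, the phenoxy member's reaction energy shifts by -2.8 kcal/mol, the phenyl member's by -2.1 kcal/mol; the difference between the two changes by 0.7 kcal/mol, from +4.2 kcal/mol to +4.9 kcal/mol.

For this class the count runs over 79 pairs, which draw on 54 reactions: 0.8 kcal/mol is the median size of a difference's change, 1.9 kcal/mol that of a reaction energy's shift; in eight pairs out of ten the change is 1.5 kcal/mol or less; of 72 pairs with a lower member at B3LYP/def2-SVP, that member is still the lower at B3LYP-D3(BJ)/def2-SVP in 67, the other one in none, and the call is too close in 5; that count includes this pair.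

Given a further pair from this class, the difference at B3LYP-D3(BJ)/def2-SVP can be put equal to the one at B3LYP/def2-SVP, a rule that is off by 1.5 kcal/mol or less eight times out of ten; the ranking is kept in 67 of 72 ranked pairs; single reaction energies are shifted at least twice as much, 1.9 kcal/mol against 0.8 kcal/mol in the median; whether either level is right in itself, these counts do not say.

This pair: a change of 0.7 kcal/mol in the difference, within the 1.5 kcal/mol that covers eight pairs in ten; and the phenoxy member keeps the lower reaction energy from B3LYP/def2-SVP to B3LYP-D3(BJ)/def2-SVP.

How often such an estimate holds was counted on some computed cases of the class; for further cases it may hold less often.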